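All right, let us take what is on the board, one partner at a time. On one side stands `COC(=O)C[NH2+:8][BH3-:9]`. N8 carries H8, a second hydrogen, the boron B9 and a methylene group that leads on to a methyl ester, and B9 carries H9 and two further hydrogens. As drawn, N8 bears a formal plus charge and B9 a formal minus charge. On the other side stands `C[C@@H](Br)[CH:6]=[O:4]`. C6 is the aldehyde carbon, double-bonded to O4 and carrying its own hydrogen, and next to it sits a carbon that bears bromine and a methyl group. The whole change as drawn is `COC(=O)C[NH2+:8][BH3-:9].C[C@@H](Br)[CH:6]=[O:4]>>COC(=O)C[NH:8][BH2:9].C[C@@H](Br)[CH2:6][OH:4]`.

As drawn, from left to right, this step is a transfer of two hydrogens from an amine borane to a carbonyl group.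

We read the two sides against each other. Two bonds form, H8-O4 and H9-C6, and two break, H8-N8 and B9-H9. C6-O4 drops to a single bond. H8 moves from nitrogen to oxygen and H9 moves from boron to carbon, so both travelling hydrogens land on the two atoms of one carbonyl group. On the far side of the arrow, N8 and B9 carry no formal charges, N8 keeps one hydrogen and B9 keeps two.

We will want energies as we go, so let us fix how to read them: unless the sentence names something else, read every energy as electronic energy at B3LYP-D3(BJ)/def2-SVP in the gas phase and every barrier as measured from the complex of the two partners. And for tracking the bonds, charges are IAO charges and bond orders are Wiberg bond orders in the IAO basis.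

We put our eye on H9, between B9 and C6, and on H8, between N8 and O4: once 25% of the stretch of the path in which the bonds change lies behind, the electronic energy at B3LYP-D3(BJ)/def2-SVP in the gas phase has come to 5.7 kcal/mol above the complex of the two partners; H8-O4 measures 1.62 Å (bond order 0.12), H9-C6 measures 1.72 Å (0.17), H8-N8 measures 1.05 Å (0.76), B9-H9 measures 1.25 Å (0.78).

Where does the transition state lie? The transition state comes at 44% of the stretch of the path in which the bonds change. How far have the four bonds changed there? The four forming and breaking bonds have made 36% of their change in bond order at the transition state, on average: by that measure (under 40% early, over 60% late) it is early; where it lies on the way, in per cent of the stretch, is another measure. Now look at the two bonds to H9: at the transition state, B9-H9 and H9-C6 are about equally far along. Next, H9 and H8 side by side: B9-H9 is further along than H8-N8 at the transition state, and H9-C6 is further along than H8-O4 at the transition state.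

How high is that saddle point? The calculation gives a 7.8 kcal/mol barrier at B3LYP-D3(BJ)/def2-SVP in the gas phase, in electronic energy, above the complex of the two partners. Next to it stands an 11.9 kcal/mol barrier at ωB97M-V/def2-TZVP//B3LYP-D3(BJ)/def2-SVP in the gas phase, in electronic energy, above the complex of the two partners.

Back to the same four bonds, H8-O4, H9-C6, H8-N8 and B9-H9: once 50% of the stretch of the path in which the bonds change lies behind, the electronic energy at B3LYP-D3(BJ)/def2-SVP in the gas phase has come to 6.9 kcal/mol above the complex of the two partners; H8-O4 measures 1.29 Å (bond order 0.38), H9-C6 measures 1.28 Å (0.55), H8-N8 measures 1.22 Å (0.50), B9-H9 measures 1.45 Å (0.39).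

The point at 50% of that stretch is not the path's end: its energy stands 30.3 kcal/mol above the minimum at the product end of the path. For the step as a whole we have a reaction energy of -23.4 kcal/mol at B3LYP-D3(BJ)/def2-SVP in the gas phase, in electronic energy, between the minima at the two ends of the path.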